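`C[CH:2]=[N+:5]=[N-:3].Clc1ccccc1C[C:8]#[CH:7]>>C[C@@H:2]1[N:5]=[N:3][C:8](Cc2ccccc2Cl)=[CH:7]1`

`[CH2:2]=[N+:5]=[N-:3].Clc1ccccc1C[C:8]#[CH:7]>>Clc1ccccc1C[C:8]1=[CH:7][CH2:2][N:5]=[N:3]1`

One class holds both reactions shown: taken from left to right as drawn, either one is a 1,3-dipolar cycloaddition of a diazo compound to an alkyne.

One group separates the two reactions: C2 of the diazo compound bears a methyl group and a hydrogen atom in the methyl member, and two hydrogen atoms in the hydrogen member. The left-hand side of each member holds two separate molecules. One is the diazo compound, a chain of C2, N5 and N3 in which N5 carries a positive and N3 a negative formal charge. The other is the alkyne, whose triple bond joins the terminal C7 to C8, and C8 carries a methylene bridge to an ortho-chlorophenyl ring. The right-hand side of each member holds one molecule, a five-membered ring of C2, N5, N3, C8 and C7. Two bonds are new on this side: C2-C7 forms and N3-C8 forms. C2-N5 drops to a single bond, C7-C8 drops to a double bond, and the formal charges on N5 and N3 are gone. The changed group sits directly on an atom whose bonds change. On the left-hand side, C2 is the diazo carbon bonded to N5; on the right-hand side, it is a ring atom bonded to N5 and C7. In the methyl member's ring, C2 bears the methyl group and is a stereocentre, drawn with one configuration; in the hydrogen member's ring, C2 is a methylene carbon.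

Gas phase and electronic energy are common to the four reaction energies; for both members the reaction energy is taken between the separate, relaxed molecules of the two sides, right-hand side less left-hand side; the four numbers rest on the structures optimised at B3LYP-D3(BJ)/def2-SVP; two reaction energies within 1.0 kcal/mol of each other are too close to call; otherwise the more negative one is named as the lower. Taken at B3LYP-D3(BJ)/def2-SVP, the reaction energy is -57.7 kcal/mol in the methyl member's case and -56.4 kcal/mol in the hydrogen member's; the methyl member's reaction energy is the lower of the two, by 1.3 kcal/mol. The methyl member's reaction energy at ωB97M-V/def2-TZVP amounts to -60.0 kcal/mol, the hydrogen member's to -58.0 kcal/mol: a difference of 2.0 kcal/mol, and the methyl member lies lower. The difference, the hydrogen member's reaction energy less the methyl member's, is what a formal exchange would cost or give: the hydrogen member's reaction forwards together with the methyl member's backwards. As the level changes, the methyl member's reaction energy shifts by -2.3 kcal/mol, the hydrogen member's by -1.6 kcal/mol; with its sign, the difference is +1.3 kcal/mol before and +2.0 kcal/mol after the change, 0.7 kcal/mol apart. Within the class (566 counted pairs from 491 reactions), one reaction energy shifts by 2.5 kcal/mol and a pair's difference by 0.5 kcal/mol (median sizes); in eight pairs out of ten the difference changes by 1.4 kcal/mol at most; ranking is possible at B3LYP-D3(BJ)/def2-SVP for 448 pairs: at ωB97M-V/def2-TZVP the ranking comes out the same in 405, opposite in 11, too close to call in 32; the pairs counted for the class include this pair. For a pair of the class that was not counted, the difference at ωB97M-V/def2-TZVP can be put equal to the one at B3LYP-D3(BJ)/def2-SVP, a rule that is off by 1.4 kcal/mol or less eight times out of ten; the ranking is kept in 405 of 448 ranked pairs; one reaction energy alone shifts by 2.5 kcal/mol in the median, at least double the 0.5 kcal/mol of a difference; the counts compare one setting with the other and give no verdict on either level. Carried over unchanged, this pair's difference would be off by 0.7 kcal/mol, within the 1.4 kcal/mol allowed; the methyl member stays the lower member, at B3LYP-D3(BJ)/def2-SVP and at ωB97M-V/def2-TZVP.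

How often such an estimate holds was counted on some computed cases of the class; for further cases it may hold less often.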